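The diazo ketone `CC(=O)[CH:2]=[N+:6]=[N-:3]` carries an acetyl group on C2, the carbon that is joined to N6; N6 bears the formal positive charge and the terminal N3 the negative one. The alkene `CC/[CH:9]=[CH:1]/C` has a methyl group on C1 and an ethyl group on C9, on opposite sides of the double bond as drawn. In the product `CC[C@H:9]1[N:3]=[N:6][C@@H:2](C(C)=O)[C@@H:1]1C` two new bonds appear: C2-C1 forms and N3-C9 forms. The drawn ring of the product has five members and holds a nitrogen-nitrogen double bond, with the acetyl, methyl and ethyl groups on its three carbon atoms.

From the structures one would expect both new bonds to close in a single transition state. The forecaster reasoned that the acetyl group draws electron density out of the diazo unit, and mistakenly took this to mean that this partner should pair best with alkenes poor in electrons; such withdrawal in fact shifts its preference towards alkenes richer in electrons. On that mistaken premise, the forecaster judged the dialkyl alkene to be a poor partner and expected the mismatch to keep the barrier fairly high. It reasoned further that the alkyl groups at both ends of the alkene would add to the cost of the approach. For the reaction energy the forecaster argued that two strong single bonds would replace weaker pi bonding, which should release much energy. The forecaster thought that the lost conjugation between the acetyl group and the diazo unit would take some of this release back.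

At the saddle point the reacting atoms make up a ring of five, and the carbonyl of the acetyl group is turned s-trans to the C2-N6 bond. For what comes next, energies are given in electronic energy at ωB97M-V/def2-TZVP//B3LYP-D3(BJ)/def2-SVP in the gas phase, unless something else is named, and a barrier is counted from the separated molecules. The calculation finds a 20.3 kcal/mol barrier in electronic energy above the separated molecules at ωB97M-V/def2-TZVP//B3LYP-D3(BJ)/def2-SVP in the gas phase. Against this number, the blind forecast of 24.0 kcal/mol for the barrier in electronic energy above the separated molecules at ωB97M-V/def2-TZVP//B3LYP-D3(BJ)/def2-SVP in the gas phase lies 3.7 kcal/mol over the calculated value. The product side lies at a reaction energy in electronic energy between the separate, relaxed molecules of the two sides at ωB97M-V/def2-TZVP//B3LYP-D3(BJ)/def2-SVP in the gas phase that comes to -33.6 kcal/mol. The blind forecast of -27.0 kcal/mol for the reaction energy in electronic energy between the separate, relaxed molecules of the two sides at ωB97M-V/def2-TZVP//B3LYP-D3(BJ)/def2-SVP in the gas phase lies 6.6 kcal/mol over the calculated value.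

The same saddle point can be quoted with other numbers. With the structures kept fixed, on the geometries optimised at B3LYP-D3(BJ)/def2-SVP, the saddle point's and those of the minima on both sides, the barrier in electronic energy above the separated molecules in the gas phase comes to 16.2 kcal/mol at B3LYP-D3(BJ)/def2-SVP, 15.7 kcal/mol at PBE0-D3(BJ)/def2-SVP, 19.1 kcal/mol at ωB97X-D/def2-SVP, 22.4 kcal/mol at ωB97X-D/def2-TZVP and 20.3 kcal/mol at ωB97M-V/def2-TZVP. Taken against the geometry's own level, going from B3LYP-D3(BJ)/def2-SVP to PBE0-D3(BJ)/def2-SVP//B3LYP-D3(BJ)/def2-SVP, in electronic energy in the gas phase, moves the barrier, counted from the separated molecules, by 0.5 kcal/mol, which counts as about the same. With another functional, going from B3LYP-D3(BJ)/def2-SVP to ωB97X-D/def2-SVP//B3LYP-D3(BJ)/def2-SVP, in electronic energy in the gas phase, raises the barrier, counted from the separated molecules, by 2.9 kcal/mol, and going from B3LYP-D3(BJ)/def2-SVP to ωB97X-D/def2-TZVP//B3LYP-D3(BJ)/def2-SVP, in electronic energy in the gas phase, raises the barrier, counted from the separated molecules, by 6.2 kcal/mol. The medium comes at the end: going from the gas phase to a conductor-like polarizable continuum model of toluene at B3LYP-D3(BJ)/def2-SVP, in electronic energy, moves the barrier, counted from the separated molecules, by 0.7 kcal/mol, which counts as about the same. In the second model of that solvent, going from the gas phase to the SMD (solvation model based on density) continuum model of toluene at B3LYP-D3(BJ)/def2-SVP, in electronic energy, moves the barrier, counted from the separated molecules, by 1.0 kcal/mol, which counts as about the same. For acetonitrile, going from the gas phase to a conductor-like polarizable continuum model of acetonitrile at B3LYP-D3(BJ)/def2-SVP, in electronic energy, raises the barrier, counted from the separated molecules, by 1.3 kcal/mol.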